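What can be read off the two structures before any energy is named? The diene `[CH2:1]=[CH:2]/[CH:4]=[CH:7]/OC` carries a methoxy group on C7, and the diene `[CH2:1]=[CH:2]/[CH:4]=[CH:7]/C` carries a methyl group on that same carbon. The partner in both reactions is `N#C/[CH:3]=[CH:6]/Cl`, with a cyano group on C3 and a chlorine atom on C6. Two bonds form, C1-C3 and C7-C6. The reacting atoms form a ring of six atoms at an endo transition state in both members. The one change sits directly on a carbon that gains a bond.

What should such a change do to the barrier? The forecaster reasoned that both groups would release electrons into the diene but that the methoxy group would do so far more strongly. It expected the oxygen lone pair to push up the highest occupied orbital of the diene. The forecaster argued that the methyl group could polarize the diene much less. It concluded that this electronic effect should outweigh all else. The forecaster expected the methoxy member to have the lower barrier and guessed a definite size for the gap.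

Barriers are counted from the separated molecules; unless something else is named they are given in electronic energy, in the gas phase, at ωB97M-V/def2-TZVP//B3LYP-D3(BJ)/def2-SVP. The blind forecast that the methoxy member would have the lower barrier does not hold: the barrier in electronic energy above the separated molecules at ωB97M-V/def2-TZVP//B3LYP-D3(BJ)/def2-SVP in the gas phase for the methoxy member, 20.7 kcal/mol, is higher than that for the methyl member, 19.4 kcal/mol. On the size of the margin, the blind forecast of 3.0 kcal/mol for the gap by which the methoxy member would lie below the other, both barriers taken in electronic energy above the separated molecules at ωB97M-V/def2-TZVP//B3LYP-D3(BJ)/def2-SVP in the gas phase, came out 4.3 kcal/mol too large. Taken from one member to the other, the barrier in electronic energy above the separated molecules at ωB97M-V/def2-TZVP//B3LYP-D3(BJ)/def2-SVP in the gas phase of the methoxy member lies 1.3 kcal/mol above that of the methyl member.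

What has to be known next is how each transition state is built. The bond orders are of Wiberg's kind, in the IAO basis and the charges are IAO charges, at B3LYP-D3(BJ)/def2-SVP. The transition state is early in both members. Start with the carbon that carries the group: the charge on C7 at the transition state of the methoxy member, 0.09 e, is more positive than that at the transition state of the methyl member, -0.09 e. What of C6, the carbon at the other end of the new bond to C7? The charge on C6 at the transition state of the methyl member, -0.14 e, is more positive than that at the transition state of the methoxy member, -0.17 e.

How do the two forming bonds stand against each other? At the transition state of the methyl member, C7-C6 and C1-C3 are about equally far along. Across the pair, the two members are about the same in the mean share of their change in bond order that the two forming bonds have made, the charge on C1, the charge on C3 and the synchronicity, all at the transition state.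

Where does the step end? The reaction energy in electronic energy between the separate, relaxed molecules of the two sides at ωB97M-V/def2-TZVP//B3LYP-D3(BJ)/def2-SVP in the gas phase for the methoxy member, -42.2 kcal/mol, is higher than that for the methyl member, -47.6 kcal/mol.

And with the method that supplied the geometries? The barrier in electronic energy above the separated molecules at B3LYP-D3(BJ)/def2-SVP in the gas phase for the methoxy member, 14.9 kcal/mol, is higher than that for the methyl member, 13.3 kcal/mol.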